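On sight of the two structures, the forecaster pictured a four-membered lactone ring closing in one concerted event. What has to be known before that picture can be tested? To begin with the players, partner A is `O=[C:2]=[CH:6]Cl`, which bears C2 and C6, and partner B is `CC(C)[CH:3]=[O:7]`, which bears C3 and O7. C2 stands in the middle of partner A, doubly bonded to C6 and to an oxygen, and a chlorine sits on C6. C3 of partner B carries an isopropyl group, a hydrogen and a double bond to O7. The product as drawn holds a ring of four atoms, three carbons and one oxygen. C6-C3 forms and C2-O7 forms, while C6-C2 drops to a single bond and C3-O7 drops to a single bond.

What would a reader of structures make of these atoms? The forecaster reasoned that C2 would be the electrophilic site and that the chlorine on C6 would make it more so. O7 was thought to be the best nucleophile present. From this the forecaster expected C2-O7 to be fairly advanced at the saddle point. It reasoned that C6-C3 would stay long at that point, on the mistaken premise that both its carbons should carry partial positive character; C3 does, but C6, the terminal carbon of a ketene, is electron-rich. And what would the closure cost? The forecaster argued that no catalyst would assist the separation of charge. It expected the chlorine to trim the barrier somewhat. On all this the forecaster guessed a definite height for the barrier. Lastly, the forecaster concluded that one forward bond averaged with one lagging bond would make the transition state central.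

Now the calculation. Does one saddle point link the partners and the ring? The path has a single stage, and the saddle point shows a single imaginary frequency of 329i cm-1. What does the bond between the two carbons look like there? The optimised structure has C6-C3 measuring 2.43 Å at the transition state. The forecast of 2.30 Å for C6-C3 is 0.13 Å shorter than the calculated value and counts as a hit. And the contact between C2 and O7? The same structure has C2-O7 measuring 1.71 Å. The forecast of 1.75 Å for C2-O7 is 0.04 Å longer than the calculated value and counts as a hit. What do these two distances become in the finished ring? The product carries C6-C3 measuring 1.54 Å at the product end of the path and C2-O7 measuring 1.37 Å.

Next comes the height of the climb, and a height needs a convention: unless something else is named, an energy here is an electronic energy at ωB97M-V/def2-TZVP on geometries from B3LYP-D3(BJ)/def2-SVP in the gas phase, and a barrier is counted from the complex of the two partners. The calculation gives a 21.4 kcal/mol barrier in electronic energy above the complex of the two partners at ωB97M-V/def2-TZVP//B3LYP-D3(BJ)/def2-SVP in the gas phase. The blind forecast of 28.0 kcal/mol for the barrier in electronic energy above the complex of the two partners at ωB97M-V/def2-TZVP//B3LYP-D3(BJ)/def2-SVP in the gas phase lies 6.6 kcal/mol over the calculated value. What lies beyond the saddle point? The path ends with a reaction energy of -34.0 kcal/mol in electronic energy between the minima at the two ends of the path at ωB97M-V/def2-TZVP//B3LYP-D3(BJ)/def2-SVP in the gas phase.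

Which pair of frontier orbitals stands nearer in energy? Partner A offers the HOMO of partner A at -6.6 eV at B3LYP-D3(BJ)/def2-SVP and the LUMO of partner A at -2.2 eV at B3LYP-D3(BJ)/def2-SVP. Partner B offers the HOMO of partner B at -6.9 eV at B3LYP-D3(BJ)/def2-SVP and the LUMO of partner B at -0.7 eV at B3LYP-D3(BJ)/def2-SVP. The gap from the HOMO of partner B to the LUMO of partner A at B3LYP-D3(BJ)/def2-SVP, 4.7 eV, is smaller than the gap from the HOMO of partner A to the LUMO of partner B at B3LYP-D3(BJ)/def2-SVP, 5.8 eV.

Before any charge can be read, the terms need fixing: bond orders are Wiberg bond orders in the IAO basis and charges are IAO charges, at B3LYP-D3(BJ)/def2-SVP. What happens to the charge on the oxygen of partner B by the saddle point? The calculation has -0.38 e on O7 at the reactant end of the path and then -0.34 e on O7 at the transition state. At the central carbon of partner A the pair is 0.42 e on C2 at the reactant end of the path and 0.44 e on C2 at the transition state.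

How far have the new bonds come in order? The bond order of C6-C3 at the transition state, 0.25, is smaller than that of C2-O7, 0.50. The old bonds of the partners show C6-C2 with a bond order of 1.36 at the transition state and C3-O7 with a bond order of 1.45. As a share of the whole change, C6-C3 stands at 26% of its change in bond order, and C2-O7 stands at 45% of its change in bond order. The two forming bonds have made 35% of their change in bond order on average, with a synchronicity of 0.73 at the transition state. Which atoms carry the motion across the saddle point? Of the stretching of the two forming bonds in the imaginary mode, C2-O7 makes up 77%. On the position of the saddle point along the path, the blind forecast that the transition state would be central does not hold: the transition state is early.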